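`C[C:9](=[O:5])[C:2](C)=[CH2:8]`

The bonds to make and remake are C8-O5, C2-C8, C9-C2 and C9-O5, in `C[C:9](=[O:5])[C:2](C)=[CH2:8]>>C[C:9]1=[C:2](C)[CH2:8][O:5]1`. What changes in this step is this: a carbon-oxygen bond forms, a carbon-carbon single bond becomes a double bond, a carbon-carbon double bond becomes a single bond and a carbon-oxygen double bond becomes a single bond; the class of this step holds steps that start from one molecule, taken from a public data set and computed anew, that share one pattern of such changes with it. Membership goes by the changing bonds and by which of them share an atom, not by what else the molecule bears; the largest member has 9 non-hydrogen atoms. The reactant is an open-chain ketone of five carbons. Its carbonyl carbon C9 bears a methyl group and the oxygen O5, and a single bond joins it to C2. C2 bears a methyl group of its own and is double-bonded to C8, a methylene end with two hydrogens. O5 and C8 are the two ends of the chain O5, C9, C2, C8, a run of four atoms with a double bond at each end. Between these ends C8-O5 forms. C2-C8 drops to a single bond, C9-C2 rises to a double bond and C9-O5 drops to a single bond. At the saddle point the reacting atoms form a ring of four atoms. The product is a four-membered cyclic ether: O5 now has single bonds to C9 and C8, C8 is a ring methylene, and the ring double bond has a methyl group on each of its carbons. Both barriers are electronic energies in the gas phase, counted from the minimum at the reactant end of the path, on geometries from B3LYP-D3(BJ)/def2-SVP. Between B3LYP-D3(BJ)/def2-SVP and ωB97M-V/def2-TZVP this step's barrier moves by +0.2 kcal/mol: from 54.2 kcal/mol to 54.4 kcal/mol. Among the 123 steps of its class computed alike the median move is -2.1 kcal/mol; between -4.3 kcal/mol and -0.6 kcal/mol lie eight of ten: this step lies over the upper end of that span. The class's median move, -2.1 kcal/mol, is smaller than the allowance, so it is the allowance that counts; what carries over to a next step computed alike is the barrier at B3LYP-D3(BJ)/def2-SVP plus the class's median, with an allowance of 2.2 kcal/mol, as an estimate of the barrier at ωB97M-V/def2-TZVP: in the class itself that held for eight of ten or more of the steps. 0.2 kcal/mol is this step's miss with nothing added, 2.3 kcal/mol its miss with the median added (54.2 kcal/mol gives 52.1 kcal/mol, against 54.4 kcal/mol at ωB97M-V/def2-TZVP); the second is outside the allowance; on this step the median added makes the miss larger, not smaller. This step is itself among the 123 steps counted.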